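`CC[N+:1](=[CH2:3])[O-:7].C/[CH:2]=[CH:9]/C>>CC[N:1]1[CH2:3][C@@H:2](C)[C@H:9](C)[O:7]1`

`CC[N+:1](=[CH2:3])[O-:7].CO/[CH:9]=[CH:2]/C>>CC[N:1]1[CH2:3][C@@H:2](C)[C@H:9](OC)[O:7]1`

One class holds both reactions shown: taken from left to right as drawn, either one is a 1,3-dipolar cycloaddition of a nitrone to an alkene.

Same in the methyl member and the methoxy member: the left-hand side holds one nitrone, with an ethyl group on N1, a methylene end C3 double-bonded to N1, and O7 single-bonded to N1. N1 carries the formal plus charge and O7 the formal minus charge. Its partner is an alkene, C2 double-bonded to C9, with a methyl group on C2. The right-hand side is a neutral five-membered ring in each case, running N1, C3, C2, C9, O7 and back to N1. That side has two new bonds, C3-C2 and O7-C9. C3-N1 drops to a single bond, C2-C9 drops to a single bond, and the formal charges on N1 and O7 are gone. The one changed group stands on C9: a methyl group in the methyl member, a methoxy group in the methoxy member. On the left-hand side C9 is an alkene carbon; on the right-hand side it is the ring carbon bonded to O7. C9 is one of the atoms whose bonds change, and the group sits directly on it on both sides.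

Gas phase and electronic energy are common to the four reaction energies; which member has the lower, that is the more negative, reaction energy is said only for differences above 1.0 kcal/mol; a reaction energy is, for both members, the difference between the separate, relaxed molecules of the two sides, left-hand side subtracted from right-hand side; at neither level is a structure relaxed again: reactants and products stand as optimised at B3LYP-D3(BJ)/def2-SVP.

For the reaction energy at M06-2X/def2-TZVP the calculation returns -34.2 kcal/mol for the methyl member and -37.5 kcal/mol for the methoxy member; the difference comes to 3.3 kcal/mol, and the lower value belongs to the methoxy member.

Taken at ωB97M-V/def2-TZVP, the reaction energy is -35.7 kcal/mol in the methyl member's case and -39.3 kcal/mol in the methoxy member's; the difference comes to 3.6 kcal/mol, and the lower value belongs to the methoxy member.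

The methoxy member's reaction energy less the methyl member's equals the energy of an exchange on paper, in which the methoxy member's reaction runs forwards and the methyl member's backwards.

From M06-2X/def2-TZVP to ωB97M-V/def2-TZVP, -1.5 kcal/mol is the shift of the methyl member's reaction energy and -1.8 kcal/mol that of the methoxy member's; the difference between the two changes by 0.3 kcal/mol, from -3.3 kcal/mol to -3.6 kcal/mol.

In this class, where 278 pairs of 342 reactions are counted, one reaction energy shifts by 1.5 kcal/mol and a pair's difference by 0.4 kcal/mol (median sizes); in eight pairs out of ten the difference changes by 0.6 kcal/mol at most; a lower member can be named at M06-2X/def2-TZVP in 182 pairs: at ωB97M-V/def2-TZVP the same member is lower in 168, the other in none, and the call is too close in 14; that count includes this pair.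

Given a further pair from this class, no correction is applied: the difference at M06-2X/def2-TZVP is taken over at ωB97M-V/def2-TZVP, and eight times out of ten that misses by 0.6 kcal/mol or less; in 168 of the 182 ranked pairs the lower member stays the same; one reaction energy alone shifts by 1.5 kcal/mol in the median, at least double the 0.4 kcal/mol of a difference; the counts compare one setting with the other and give no verdict on either level.

The rule, applied to this pair, misses by 0.3 kcal/mol, within the 0.6 kcal/mol allowed; the ranking is the same both times: the methoxy member lies lower at M06-2X/def2-TZVP and at ωB97M-V/def2-TZVP.

How often such an estimate holds was counted on some computed cases of the class; for further cases it may hold less often.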